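Which groups sit on or next to the reacting atoms? The reaction as drawn is `C[C:1](=O)[NH:7][CH2:4]C>>[H]/[N:7]=[CH:4]/C.C[CH:1]=O`. The single reactant, `C[CH2:4][NH:7][C:1](C)=O`, is a neutral secondary amide, with an acetyl group and an ethyl group on the same nitrogen. The carbonyl carbon C1 bears a methyl group and the carbonyl oxygen. The nitrogen N7 stands between C1 and C4 and bears one hydrogen of its own. C4 is the methylene carbon of the ethyl group: it bears a methyl group and two hydrogens, and one of these two is H4.

A class means here the same pattern of bonds that form, break or change their order, between the same elements; its members are steps of two public data sets, computed anew.

Which bonds are lost? C4-H4 breaks, which takes H4 away from the ethyl group. N7-C1 breaks as well: this is the amide link itself, and with it gone the one molecule becomes two. Both of these changes belong to the same step as the new bonding described below.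

Which atoms take part at the saddle point? At the saddle point the reacting atoms C1, N7, C4 and H4 form a ring of four atoms. The carbonyl oxygen and the two methyl groups stay outside that ring, and each stays on its own carbon on both sides of the arrow.

What is new in the products? C1-H4 forms, and C1 now bears the former H4 where the nitrogen stood, which makes `CC=O` an aldehyde. C4-N7 rises to a double bond, and C4 now bears one hydrogen beside its methyl group, which makes `[H]/[N:7]=[CH:4]/C` an imine with its hydrogen still on N7.

Counted from the minimum at the reactant end of the path: electronic energies, gas phase, geometries from B3LYP-D3(BJ)/def2-SVP throughout.

At M06-2X/def2-TZVP this step's barrier is 89.1 kcal/mol, at ωB97M-V/def2-TZVP 88.2 kcal/mol: a move by -0.9 kcal/mol.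

For that change the class's median is -1.1 kcal/mol over 86 steps computed alike; eight of ten lie between -2.0 kcal/mol and -0.3 kcal/mol; this step lies inside that span.

What to allow for on a next step of this class computed alike: 0.9 kcal/mol around the barrier at M06-2X/def2-TZVP with the class's median added, as in eight of ten or more of these steps.

For this step too the sum came within the allowance: 88.0 kcal/mol, 0.2 kcal/mol from its barrier at ωB97M-V/def2-TZVP; with nothing added the two barriers lie 0.9 kcal/mol apart; this step is one of the 86 steps counted.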